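Student: How high is the barrier when `CC1(C)NC(N)=NC1=O` contracts to `CC1(C)NC1(N)N=C=O`, and what does the saddle point look like?

Tutor: Let us begin where somebody would begin who has only the drawings. The forecaster thought at once of a ring contraction. Read the labelled reaction, `C[C:7]1(C)N[C:8](N)=[N:9][C:2]1=O>>C[C:7]1(C)N[C:8]1(N)[N:9]=[C:2]=O`. In the reactant C7, the carbon with the two methyl groups, is bonded to the carbonyl carbon C2 inside a five-membered ring. In the product C7 is bonded to C8, the carbon that carries the amino group, inside a three-membered ring. C7-C2 breaks and C7-C8 forms, while N9, C2 and the oxygen end up as an isocyanate group hanging on C8.

The forecaster reasoned that a carbon-carbon bond is given up with nothing strong to pay for it. It reasoned that the delocalised five-membered ring is a stable starting point and that the small ring of the product is a costly one. The two methyl groups on C7 and the amino group on C8 were expected to help the shift somewhat. The forecaster concluded that the step would be clearly endothermic and that its barrier would be very large. The forecaster inferred that the saddle point should then look like the product. It pictured C7 as largely gone from C2 and already close to C8.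

Now to the computed saddle point, where the four reacting atoms C7, C8, N9 and C2 form a ring. It has a single imaginary frequency of 529i cm-1. Take the forming bond to start with: the optimised structure has C7-C8 at 1.98 Å at the transition state. For this distance, the forecast of 1.95 Å for C7-C8 was 0.03 Å too short, which counts as a hit. The breaking bond appears with C7-C2 at 2.47 Å, against C7-C2 at 1.57 Å at the reactant end of the path. The blind forecast of 2.15 Å for C7-C2 at the transition state was 0.32 Å too short.

How far have the two bonds changed at that point? A word on definitions comes in here: bond orders are Wiberg bond orders in the IAO basis and charges are IAO charges, at B3LYP-D3(BJ)/def2-SVP. By that measure C7-C8 has covered 41% of the way to its product bond order at the transition state, and C7-C2 has covered 85% of the way to its product bond order. Averaging is done by the calculation itself: on average the two forming and breaking bonds stand at 63% of their change in bond order. On the place of the saddle point along the path, the blind forecast that the transition state would be late holds: the saddle point is late.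

That leaves the energies, and their convention needs saying once: unless something else is named, an energy here is an electronic energy at M06-2X/def2-TZVP on geometries from B3LYP-D3(BJ)/def2-SVP in the gas phase, and a barrier is counted from the minimum at the reactant end of the path. Between the two ends the calculation finds a reaction energy in electronic energy between the minima at the two ends of the path at M06-2X/def2-TZVP//B3LYP-D3(BJ)/def2-SVP in the gas phase that comes to 34.1 kcal/mol. The climb to the saddle point was evaluated with three functionals: the barrier in electronic energy above the minimum at the reactant end of the path in the gas phase, always with the saddle point and the minima on both sides as optimised at B3LYP-D3(BJ)/def2-SVP, comes to 79.3 kcal/mol at B3LYP-D3(BJ)/def2-SVP, 82.3 kcal/mol at ωB97M-V/def2-TZVP and 81.4 kcal/mol at M06-2X/def2-TZVP. As to its height, the blind forecast of 60.0 kcal/mol for the barrier in electronic energy above the minimum at the reactant end of the path at M06-2X/def2-TZVP//B3LYP-D3(BJ)/def2-SVP in the gas phase was 21.4 kcal/mol too low.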